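`Clc1cc[n:3]cc1.CC(C)[C:2](=[O:5])[O:8][OH:9]`

The bonds to be made are N3-O9 and H9-O5, and the bonds to be broken are O9-H9 and O9-O8, in `Clc1cc[n:3]cc1.CC(C)[C:2](=[O:5])[O:8][OH:9]>>Clc1cc[n+:3]([O-:9])cc1.CC(C)[C:2]([OH:5])=[O:8]`. The step drawn here, read from left to right, is an oxidation of a pyridine at nitrogen to its N-oxide by a peracid. The first molecule is a six-membered ring of five carbons and one nitrogen, with a chlorine on the carbon opposite the nitrogen. In that ring N3 has its two ring bonds and no substituent. The second molecule is a peracid with an isopropyl group on its carbonyl carbon C2. C2 bears O5 by a double bond and O8 by a single bond, O8 is joined to O9, and O9 stands at the end of the chain, holding H9. C2-O5 drops to a single bond, and O8-C2 rises to a double bond. New in the products is N3-O9, with a formal plus charge on N3 and a formal minus charge on O9. O5 now bears the former H9 as the hydroxyl oxygen of a carboxylic acid, and O8 is the carbonyl oxygen of that acid. Electronic energies in the gas phase, barriers from the separated molecules; both levels on geometries from B3LYP-D3(BJ)/def2-SVP. Between B3LYP/def2-SVP and B3LYP-D3(BJ)/def2-SVP this step's barrier moves by -2.8 kcal/mol: from 16.4 kcal/mol to 13.6 kcal/mol. Its class, 58 steps computed alike, has a median of -2.9 kcal/mol for that change, with eight of ten from -5.2 kcal/mol to -2.7 kcal/mol: this step lies inside that span. For a next step computed alike expect the barrier at B3LYP-D3(BJ)/def2-SVP within 2.3 kcal/mol of its barrier at B3LYP/def2-SVP plus the class's median: the sum lay that near in eight of ten or more of the steps counted. With nothing added this step's barriers at B3LYP/def2-SVP and at B3LYP-D3(BJ)/def2-SVP lie 2.8 kcal/mol apart; adding the median gives 13.5 kcal/mol and leaves 0.1 kcal/mol: within the allowance. The 58 steps counted do not include this step.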